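`O=C(C(F)(F)F)[CH:5]=[CH2:10].FC(F)(F)[C:2](=[O:9])[O:7][OH:8]>>O=C(C(F)(F)F)[C@H:5]1[CH2:10][O:8]1.FC(F)(F)[C:2]([OH:9])=[O:7]`

`O=C(C(F)(F)F)[CH:5]=[CH2:10].C[C:2](=[O:9])[O:7][OH:8]>>O=C(C(F)(F)F)[C@H:5]1[CH2:10][O:8]1.C[C:2]([OH:9])=[O:7]`

The two reactions shown share their class: either one, taken from left to right as drawn, is an epoxidation of an alkene by a peracid (the Prilezhaev reaction).

The single change: the group on C2 is a trifluoromethyl group in the trifluoromethyl member and a methyl group in the methyl member. Everything else in the drawings is shared, including a second trifluoromethyl group, the one on the ketone carbonyl attached to C5 of the alkene.

Left-hand side, each member: that alkene, with its double bond C10-C5, and a peracid. In the peracid, C2 is double-bonded to O9 and single-bonded to O7; O7 is bonded to O8, and O8 to H8.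

Right-hand side, each member: an epoxide and a carboxylic acid. The epoxide is a three-membered ring. O8 bridges C5 and C10 in it. In the acid, C2 is double-bonded to O7 and single-bonded to O9, and O9 carries the former H8.

Bonds, told once for both members. New on the right are C10-O8, C5-O8 and H8-O9. Gone are O8-H8 and O8-O7. C10-C5 drops to a single bond, O7-C2 rises to a double bond, and C2-O9 drops to a single bond.

Where the changed group stands: on the left, on C2, itself an atom whose bonds change, with O7 and O9 next to C2 and O8 one atom beyond O7. On the right, on C2 of the carboxylic acid, a molecule apart from the ring that holds O8.

Only the kind of energy changes; level and medium stay B3LYP-D3(BJ)/def2-SVP and the gas phase; both reaction energies are defined alike: the difference between the separate, relaxed molecules of the two sides, with the left-hand side subtracted; reactants and products keep the structures optimised at B3LYP-D3(BJ)/def2-SVP, where their harmonic frequencies are computed as well; reaction energies are ranked with their signs, the more negative being the lower, and not ranked at 1.0 kcal/mol or less apart; a molecule's zero-point-corrected energy takes in, beside the electronic energy, the energy that its harmonic vibrations keep at absolute zero.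

For the reaction energy in electronic energy the calculation returns -46.1 kcal/mol for the trifluoromethyl member and -42.6 kcal/mol for the methyl member; the two differ by 3.5 kcal/mol, with the trifluoromethyl member the lower.

The trifluoromethyl member has a reaction energy of -44.8 kcal/mol in the zero-point-corrected energy, the methyl member one of -41.3 kcal/mol: the trifluoromethyl member is lower in reaction energy by 3.5 kcal/mol.

Run the methyl member's reaction forwards and the trifluoromethyl member's backwards, on paper: the energy of that exchange is the methyl member's reaction energy less the trifluoromethyl member's.

From electronic energy to the zero-point-corrected energy, +1.3 kcal/mol is the shift of the trifluoromethyl member's reaction energy and +1.3 kcal/mol that of the methyl member's; the difference is +3.5 kcal/mol both times: unchanged to the tenth.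

In this class, where 570 pairs of 412 reactions are counted, a pair's difference changes by a median of 0.1 kcal/mol, against 1.5 kcal/mol for a reaction energy alone, both as sizes; in eight pairs out of ten the change is 0.2 kcal/mol or less; a lower member is named in electronic energy in 314 pairs; in the zero-point-corrected energy that member stays lower in 288, gives way in none, and the call is too close in 26; this pair was itself counted.

Given a further pair from this class, estimate the difference in the zero-point-corrected energy by the one in electronic energy; eight times out of ten the two lie within 0.2 kcal/mol; in 288 of the 314 ranked pairs the lower member stays the same; single reaction energies are shifted at least twice as much, 1.5 kcal/mol against 0.1 kcal/mol in the median; the accuracy of the harmonic treatment is not what these counts test.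

The rule holds exactly here: the difference is the same to the tenth at both settings; and the trifluoromethyl member keeps the lower reaction energy from electronic energy to the zero-point-corrected energy.

How often such an estimate holds was counted on some computed cases of the class; for further cases it may hold less often.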